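A ketone carbonyl, two methylene groups and a ring double bond carrying a methyl group and a para-methoxyphenyl group stand at or next to the reacting atoms of `COc1ccc([C:7]2=[C:3](C)[CH2:4][C:2](=[O:5])[CH2:1]2)cc1>>COc1ccc([C:7]([C:3](C)=[CH2:4])=[CH2:1])cc1.[C-:2]#[O+:5]`. As drawn, from left to right, this step is a cheletropic loss of carbon monoxide from a cyclic ketone to a diene.

The reactant is a five-membered carbocyclic ketone. Its carbonyl carbon C2 carries O5 and is bonded to two methylene carbons, C1 and C4, each of which bears two hydrogens. C1 is bonded to C7, and C4 is bonded to C3. The ring double bond joins C7 and C3, and neither of these two carbons carries a hydrogen. C7 bears the para-methoxyphenyl group, and C3 bears the methyl group. The methoxy group stands para to C7 on the benzene ring.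

Two molecules stand on the product side. One is an open-chain diene whose four-carbon chain runs C1, C7, C3, C4, with a methylene group at each end. The other is carbon monoxide, made up of C2 and O5 and drawn with a formal negative charge on C2 and a formal positive charge on O5.

Two bonds break: C4-C2 and C1-C2. Both belong to C2, which ends with O5 as its sole partner. C4-C3 rises to a double bond, and so does C7-C1, while C3-C7 drops to a single bond. C2-O5 is drawn double in the ketone and triple in carbon monoxide.

Each reaction energy is taken between the separate, relaxed molecules of the two sides; one set of geometries, optimised at B3LYP-D3(BJ)/def2-SVP, serves both levels; the energies are electronic, in the gas phase. At B3LYP-D3(BJ)/def2-SVP this step's reaction energy is 33.0 kcal/mol; at B3LYP-D3(BJ)/def2-TZVP it is 26.4 kcal/mol, a shift of -6.6 kcal/mol. Within the class, over 454 counted steps, the shift has a median of -6.3 kcal/mol, eight of ten from -6.9 kcal/mol to -5.6 kcal/mol; this step is among those counted and lies inside that span. As to a further step of the class, the class's rule gives its reaction energy at B3LYP-D3(BJ)/def2-TZVP as the one at B3LYP-D3(BJ)/def2-SVP less 6.3 kcal/mol, give or take 0.7 kcal/mol (how far the span above reaches from its median); what the margin covers is the shift's spread among the counted steps, not the error of either level. Applied to this step, the rule turns 33.0 kcal/mol into 26.7 kcal/mol (less 6.3 kcal/mol); the value computed at B3LYP-D3(BJ)/def2-TZVP is 26.4 kcal/mol, 0.3 kcal/mol away, inside the margin.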